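Two bonds have to be made in `C/[N:2]=[N+:5](\C)[N-:8]c1ccc(F)cc1.FC(F)(F)[C:3]#[CH:6]>>C[N:2]1[N:5](C)[N:8](c2ccc(F)cc2)[C:3](C(F)(F)F)=[CH:6]1`, N2-C6 and N8-C3, and none has to be broken outright. The other changes are changes of bond order: N2-N5 drops to a single bond, and C6-C3 drops to a double bond. The three-nitrogen partner is `C/[N:2]=[N+:5](\C)[N-:8]c1ccc(F)cc1`, an open chain running N2, N5, N8. N2 carries a methyl group and is joined by a double bond to N5, which carries the second methyl group and the formal positive charge. N8 carries the formal negative charge and a phenyl ring with fluorine in the para position. The chain is neutral overall, and its two ends, N2 and N8, are the atoms that take up new bonds. The other partner, `[CH:6]#[C:3]C(F)(F)F`, is a terminal alkyne: C6 carries the hydrogen, and C3 carries the trifluoromethyl group. Each alkyne carbon takes up one new bond, and the pairing can be read from the drawn product, `C[N:2]1[CH:6]=[C:3](C(F)(F)F)[N:8](c2ccc(F)cc2)[N:5]1C`: the methyl-bearing end N2 goes to the hydrogen-bearing C6, and the aryl-bearing end N8 goes to C3. That product is a five-membered ring of N2, N5, N8, C3 and C6, with its three nitrogens in an unbroken row. All three are neutral as drawn, each with three single bonds: N2 to its methyl group, N5 and C6; N5 to N2, N8 and its methyl group; N8 to N5, C3 and the fluorophenyl ring. The one double bond of the ring is C6-C3, with the hydrogen on C6 and the trifluoromethyl group on C3. At the saddle point the reacting atoms form a ring of five atoms. How high does that point lie?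

Each number in a solvent rests on single points at the gas-phase geometries, in electronic energy at B3LYP-D3(BJ)/def2-SVP, and is set against the gas phase; the barrier is counted from the complex of the two partners; up to 0.5 kcal/mol counts as about the same. For this step the calculation gives a barrier of 13.9 kcal/mol in the gas phase. Acetonitrile lowers the barrier by 1.2 kcal/mol in the conductor-like model and lowers it by 1.8 kcal/mol in SMD. Toluene lowers the barrier by 0.6 kcal/mol in the conductor-like model and lowers it by 0.9 kcal/mol in SMD. In the conductor-like model the barrier comes out 0.6 kcal/mol lower in acetonitrile than in toluene. By charge is meant the IAO charge. The labelled atoms are the three chain nitrogens N2, N5 and N8 and the two alkyne carbons C3 and C6; at them N2-C6 and N8-C3 form, N2-N5 drops to a single bond and C6-C3 drops to a double bond. At the transition state the labelled atoms bear 0.17 e less charge, signs aside, than at the reactant end of the path. Take 100 steps computed alike whose labelled atoms bear over 0.10 e less charge, signs aside, at the transition state: acetonitrile in the conductor-like model lowers the barrier in 31 of them, leaves it about the same in 38 and raises it in 31; this step is among the 31 with the lower barrier; in SMD acetonitrile lowers this step's barrier.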